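Two reactions to keep straight: the isopropyl member, `C[CH:3]=[C:9]=O.CC(C)[CH:7]=[O:6]>>CC(C)[C@H:7]1[C@H:3](C)[C:9](=O)[O:6]1`, and the trifluoromethyl member, `C[CH:3]=[C:9]=O.FC(F)(F)[CH:7]=[O:6]>>C[C@@H:3]1[C:9](=O)[O:6][C@H:7]1C(F)(F)F`. Read from left to right, both reactions drawn here are of one class: each is a [2+2] cycloaddition of a ketene with a carbonyl compound to a beta-lactone.

Same in both: the ketene, `C[CH:3]=[C:9]=O`, which is methylketene. C3 carries a methyl group and one hydrogen and is double-bonded to C9, and C9 is double-bonded to its oxygen. Same again: the reacting part of the partner, an aldehyde carbonyl, with C7 double-bonded to O6 and one hydrogen on C7. Two bonds form in both members, C3-C7 and C9-O6. C3-C9 drops to a single bond, and C7-O6 drops to a single bond.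

What differs is one group, and it sits directly on C7, an atom that takes on a new bond. In the isopropyl member the aldehyde is isobutyraldehyde, `CC(C)[CH:7]=[O:6]`, with C7 bonded to the central carbon of the isopropyl group. In the trifluoromethyl member it is trifluoroacetaldehyde, `FC(F)(F)[CH:7]=[O:6]`, with C7 bonded to a carbon bearing three fluorines.

Each product is a beta-lactone, a four-membered ring: `CC(C)[C@@H:7]1[O:6][C:9](=O)[C@H:3]1C` for the isopropyl member and `C[C@@H:3]1[C:9](=O)[O:6][C@H:7]1C(F)(F)F` for the trifluoromethyl member. On that ring, C9 keeps its carbonyl oxygen, C3 keeps its methyl group and C7 keeps the varied group.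

The zero of both barriers is the separated molecules; two barriers that lie 1.0 kcal/mol or less apart count as too close to call; the kind of energy and the medium stay the same throughout: electronic energy, in the gas phase; each structure is the one optimised at B3LYP-D3(BJ)/def2-SVP, whatever the level of its energy. For the isopropyl member the barrier at B3LYP-D3(BJ)/def2-SVP is 18.9 kcal/mol, for the trifluoromethyl member it is 15.5 kcal/mol; the gap is 3.4 kcal/mol, and the lower barrier is the trifluoromethyl member's. At B3LYP-D3(BJ)/def2-TZVP one finds a barrier of 21.0 kcal/mol for the isopropyl member and of 18.1 kcal/mol for the trifluoromethyl member: the trifluoromethyl member has the lower barrier, by 2.9 kcal/mol. Between B3LYP-D3(BJ)/def2-SVP and B3LYP-D3(BJ)/def2-TZVP the two barriers move by +2.1 kcal/mol (the isopropyl member) and +2.6 kcal/mol (the trifluoromethyl member); the gap between the two, counted as the trifluoromethyl member's barrier less the isopropyl member's, changes from -3.4 kcal/mol to -2.9 kcal/mol, by 0.5 kcal/mol. Over 461 counted pairs, made of 357 reactions of this class, the sizes of the moves have these medians: 2.8 kcal/mol for a barrier, 0.4 kcal/mol for a gap; for eight of ten gaps the move is 0.8 kcal/mol or less; where the gap is called at B3LYP-D3(BJ)/def2-SVP, in 338 pairs, the order holds at B3LYP-D3(BJ)/def2-TZVP in 323, turns in none and is too close to call in 15; the count takes in this pair too. For a further pair of this class, the gap at B3LYP-D3(BJ)/def2-SVP stands for the gap at B3LYP-D3(BJ)/def2-TZVP, give or take 0.8 kcal/mol in eight cases of ten; the barriers themselves move at least twice as far: 2.8 kcal/mol in the median against 0.4 kcal/mol; the 0.8 kcal/mol comes from the spread of the gaps' moves and says nothing of the error of either level. The gap of this pair moves by 0.5 kcal/mol, which lies within the 0.8 kcal/mol that covers eight cases of ten; the trifluoromethyl member has the lower barrier at B3LYP-D3(BJ)/def2-SVP and at B3LYP-D3(BJ)/def2-TZVP alike: the order holds.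

How often such an estimate holds was counted on some computed cases of the class; for further cases it may hold less often.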